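How high a climb stands between two open-chain molecules and the ring they close in this reaction: `COC(=O)[C:8]#[N+:6][N-:3]C.CCS(=O)(=O)[C:4]#[N:1]>>CCS(=O)(=O)[c:4]1[n:3](C)[n:6][c:8](C(=O)OC)[n:1]1`?

As drawn, from left to right, this step is a 1,3-dipolar cycloaddition of a nitrile imine to a nitrile.

Which molecule brings which atoms? Partner A is `C[N-:3][N+:6]#[C:8]C(=O)OC`, which bears N3, N6 and C8, and partner B is `CCS(=O)(=O)[C:4]#[N:1]`, which bears N1 and C4.

Which bonds have to form, and what sits around them? Two bonds form, C8-N1 and N3-C4, and they close a ring of five atoms: C4, N3, N6, C8 and N1. A methyl group sits on N3, the ester group on C8 and the ethylsulfonyl group on C4. In the drawn reactants, C8 and N6 share a triple bond, and so do N1 and C4.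

How long are the new bonds at the saddle point, and how do they compare with the finished ring? The optimised structure has lengths of 2.39 Å for C8-N1 and 2.14 Å for N3-C4 at the transition state. The ring then has C8-N1 measuring 1.36 Å at the product end of the path and N3-C4 measuring 1.36 Å.

How far has each new bond come? Here the charges are IAO charges and the bond orders are of Wiberg's kind, in the IAO basis, at B3LYP-D3(BJ)/def2-SVP. The calculation finds that the bond order of C8-N1 at the transition state, 0.17, is smaller than that of N3-C4, 0.25. In terms of progress, C8-N1 has made 13% of its change in bond order at the transition state, and N3-C4 has made 18% of its change in bond order. N3-C4 and C8-N1 are about equally far along at the transition state.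

Where between reactants and product does this point lie? On average the two forming bonds stand at 15% of their change in bond order at the transition state, and the transition state is early. Does anything interrupt the way there? The path runs in one stage.

Which partner gives electrons? Partner A has given up 0.16 e of charge at the transition state, and partner B has taken up 0.16 e of charge at the transition state. The frontier orbitals point the same way: the gap from the HOMO of partner A to the LUMO of partner B at B3LYP-D3(BJ)/def2-SVP, 5.3 eV, is smaller than the gap from the HOMO of partner B to the LUMO of partner A at B3LYP-D3(BJ)/def2-SVP, 7.8 eV.

What does it cost to bend each partner into shape? For the energies that come next, the level is ωB97M-V/def2-TZVP//B3LYP-D3(BJ)/def2-SVP in the gas phase and the energies are given in electronic energy, unless something else is named; a barrier is counted from the separated molecules. In the distortion analysis, the electronic distortion energy of partner A at B3LYP-D3(BJ)/def2-SVP in the gas phase, 10.4 kcal/mol, is larger than that of partner B, 3.8 kcal/mol. Against this cost stands an electronic interaction energy of -18.8 kcal/mol between the two distorted partners at the transition state at B3LYP-D3(BJ)/def2-SVP in the gas phase.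

How high is the climb, then? The calculation gives a barrier in electronic energy above the separated molecules at ωB97M-V/def2-TZVP//B3LYP-D3(BJ)/def2-SVP in the gas phase that comes to 2.1 kcal/mol.

Where does the step end? The ring closes with a -94.9 kcal/mol reaction energy in electronic energy between the separate, relaxed molecules of the two sides at ωB97M-V/def2-TZVP//B3LYP-D3(BJ)/def2-SVP in the gas phase.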